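The ring of atoms in which the bonds change holds four atoms at the saddle point of this reaction: `N/[N:1]=[C:6](\N)[CH2:2][CH:4]=O>>N[N:1]([CH:4]=O)[C:6](N)=[CH2:2]`. The steps classed with this one are steps that start from one molecule, taken from a public data set and computed anew; they share one pattern of bonds with it: a carbon-nitrogen bond forms, a carbon-carbon bond breaks, a carbon-carbon single bond becomes a double bond and a carbon-nitrogen double bond becomes a single bond. Of a structure only the changing bonds, and which of them have an atom in common, decide on membership; 10 non-hydrogen atoms is the largest member's size.

The reactant is an open chain of three carbons. At one end stands C4, the carbon of an aldehyde group, with one hydrogen and a double bond to oxygen. In the middle stands C2, a methylene carbon with two hydrogens, bonded to C4 and to C6. At the other end stands C6, which bears an amino group and has a double bond to N1. N1 bears a second amino group, and the reactant thus holds two nitrogens joined to each other. In the step, C4-N1 forms and C2-C4 breaks. C2-C6 rises to a double bond and C6-N1 drops to a single bond. The product has two new features. One is a formyl group on N1, which now bears that group, its amino group and C6. The other is a terminal methylene group, C2, with its double bond to C6, which now bears the amino group and N1.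

Measured from the minimum at the reactant end of the path, the two barriers share one level, B3LYP-D3(BJ)/def2-SVP in the gas phase, which also gave geometries and harmonic frequencies; in this class one molecule passes through the saddle point. The zero-point energy is the vibrational energy left at absolute zero; the saddle point's share less the starting point's is added to the electronic barrier. The electronic barrier of this step, 34.3 kcal/mol, becomes 33.3 kcal/mol with zero-point energy: the correction amounts to -1.0 kcal/mol. 281 of this class's steps give a median correction of -2.1 kcal/mol; their middle four fifths span -3.2 kcal/mol to -1.4 kcal/mol; the step told here lies over that range. For a further step of the class: its electronic barrier less 2.1 kcal/mol, margin 1.1 kcal/mol: enough in at least four of five counted steps. What the median correction gives here, 32.2 kcal/mol, misses the computed 33.3 kcal/mol by 1.1 kcal/mol: inside the margin; the margin is the longer of that range's two sides from the median, so a step beyond the end nearer the median can still lie inside it.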